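Before any number, what do the drawings themselves tell? The first molecule, `[CH:4]#[N+:1][CH2-:3]`, is a chain of three heavy atoms: C4 carries one hydrogen and a triple bond to N1, N1 bears a formal positive charge, and C3 is a methylene end with a formal negative charge. The other molecule, `CCO[C:8]1=[CH:2]CCCC1`, is a six-membered ring with one double bond and one ethoxy group. That ethoxy group sits on C8, and C8 is joined by the double bond to C2, which carries a hydrogen. Each of these two alkene carbons also holds a ring methylene. The oxygen therefore stands on one reacting carbon and on none of the other three.

What has to be settled next is which ends meet, and there are two answers. On path 2, C4-C2 and C3-C8 form: `[CH:4]#[N+:1][CH2-:3].CCO[C:8]1=[CH:2]CCCC1>>CCO[C@:8]12CCCC[C@H:2]1[CH:4]=[N:1][CH2:3]2`. On path 1, C4-C8 and C3-C2 form, and the product is `CCO[C@:8]12[CH:4]=[N:1][CH2:3][C@H:2]1CCCC2`. On either path C2-C8 drops to a single bond and C4-N1 drops from a triple to a double bond. The two products differ in one point of connection: the ethoxy-bearing C8 ends up bonded to the methylene carbon C3 on path 2 and to C4 on path 1.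

What would someone expect who had only these drawings? The forecaster reasoned that C4 would accept electron density and that C3 would act as the nucleophilic end, but was probably mistaken, as the nucleophilic end of a simple nitrile ylide is usually the nitrile carbon, here C4. It thought that the ethoxy group would push density onto C2 and leave C8 the positively polarized carbon. The forecaster argued that matching these ends would pair C4 with C2 and C3 with C8. By that reasoning the polarities on path 1 should be mismatched, and the forecaster thought that this would raise the barrier. The forecaster expected that path 2 would have the lower barrier and that the polarity mismatch would fix the size of the gap.

Unless something else is named, barriers are counted from the separated molecules and given in electronic energy, in the gas phase, at ωB97M-V/def2-TZVP//B3LYP-D3(BJ)/def2-SVP. The blind forecast that path 2 would have the lower barrier does not hold: the barrier in electronic energy above the separated molecules at ωB97M-V/def2-TZVP//B3LYP-D3(BJ)/def2-SVP in the gas phase on path 2, 19.3 kcal/mol, is higher than that on path 1, 16.5 kcal/mol. As to the size of the gap, the blind forecast of 3.0 kcal/mol for the gap by which path 2 would lie below the other, both barriers taken in electronic energy above the separated molecules at ωB97M-V/def2-TZVP//B3LYP-D3(BJ)/def2-SVP in the gas phase, came out 5.8 kcal/mol too large.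

Barriers alone leave the geometry open, and a careful reader will want to see it. For what comes next, by bond order is meant the Wiberg bond order in the IAO basis, at B3LYP-D3(BJ)/def2-SVP. Do the two new bonds on path 2 stand at one distance at the saddle point, or at two? C4-C2 at the transition state of path 2, 2.42 Å, is longer than C3-C8, 2.35 Å. How much bond order stands behind those distances? C4-C2 has covered 26% of the way to its product bond order at the transition state of path 2, and C3-C8 has covered 29% of the way to its product bond order.

The same two questions now go to path 1, where the alkene carbons have changed partners. C3-C2 at the transition state of path 1, 2.38 Å, is shorter than C4-C8, 2.47 Å. C4-C8 has covered 23% of the way to its product bond order at the transition state of path 1, and C3-C2 has covered 28% of the way to its product bond order. Do those two percentages set the bonds of path 1 apart? C3-C2 and C4-C8 are about equally far along at the transition state of path 1. And where do the saddle points stand along their paths, taken as a pair? The transition state is early in both paths.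

Back to the energies, which still need one plain statement of the comparison. The barrier in electronic energy above the separated molecules at ωB97M-V/def2-TZVP//B3LYP-D3(BJ)/def2-SVP in the gas phase of path 1 lies 2.8 kcal/mol below that of path 2, and path 1 is favoured over path 2, of the paths computed.

Two checks remain for anyone inclined to question that result. What do the two products come to, measured against the starting molecules? The reaction energy in electronic energy between the separate, relaxed molecules of the two sides at ωB97M-V/def2-TZVP//B3LYP-D3(BJ)/def2-SVP in the gas phase on path 2, -69.9 kcal/mol, and that on path 1, -68.9 kcal/mol, are about the same. And what do the barriers come to with the method that built the geometries? The barrier in electronic energy above the separated molecules at B3LYP-D3(BJ)/def2-SVP in the gas phase on path 1, 13.6 kcal/mol, is lower than that on path 2, 15.7 kcal/mol.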